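What is the barrier of the step `C[C:8](=[CH2:1])[CH2:3][C:7](C)(NO)[CH3:6]>>C[C:8]([CH3:1])=[CH2:3].C[C:7](NO)=[CH2:6]`, and what margin do I keep on a further step of its sort?

Start with the bonds that have to be made and broken: C1-H6 forms, while C6-H6 and C7-C3 break. What changes in this step is this: a carbon-hydrogen bond forms, a carbon-carbon bond breaks, a carbon-hydrogen bond breaks, two carbon-carbon single bonds become double bonds and a carbon-carbon double bond becomes a single bond; the class of this step holds steps that start from one molecule, taken from two public data sets and computed anew, that share one pattern of such changes with it. For the class it counts which bonds change and which of them share an atom, nothing else in the molecule; no member has more than 10 non-hydrogen atoms.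

Now take the one molecule that enters, `[CH2:1]=[C:8](C)[CH2:3][C:7](C)([CH3:6])NO`. It is a hydroxylamine whose nitrogen stands on C7. C7 bears the hydroxyamino group, two methyl groups and the methylene carbon C3; one of those methyl groups is C6, and H6 is one of its three hydrogens. C3 joins C7 to C8, the central carbon of an alkene unit: C8 bears a methyl group and is doubly bonded to C1, a methylene end. C1 and C6 stand at the two ends of the chain C1, C8, C3, C7, C6. At the saddle point the reacting atoms, these five carbons and H6, form a ring of six atoms. C7-C6 rises to a double bond, C8-C3 rises to a double bond, and C1-C8 drops to a single bond. The products are two molecules: `[CH2:3]=[C:8](C)[CH3:1]`, in which C1 is a new methyl group on C8 and C3 a new methylene end, and `[CH2:6]=[C:7](C)NO`, in which C7 bears the hydroxyamino group, its remaining methyl group and the new methylene end C6.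

The two barriers are taken from the minimum at the reactant end of the path; one level serves throughout, B3LYP-D3(BJ)/def2-SVP, for geometries and harmonic frequencies too; free energies are for an ideal gas at 1 atm, 298.15 K; in this class one molecule passes through the saddle point. To reach a free energy of activation the electronic barrier is corrected for zero-point energy, for thermal enthalpy and, through minus the temperature times its change, for entropy. This step's barrier goes from 55.0 kcal/mol in electronic energy to 50.4 kcal/mol in free energy: by -4.6 kcal/mol. Over 41 counted steps of the class: a median correction of -3.9 kcal/mol, -5.4 kcal/mol to -2.7 kcal/mol for four in five; this step's correction lies inside that range. To estimate a further step of this class, take 3.9 kcal/mol off its electronic barrier and expect to be within 1.5 kcal/mol, as for at least four in five counted steps. On this step the rule predicts 51.1 kcal/mol, the calculation finds 50.4 kcal/mol, 0.7 kcal/mol away, inside the margin. This step's electronic barrier is better taken from ωB97M-V/def2-TZVP, which on the same geometries gives 62.0 kcal/mol.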